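Let us read the groups off the drawing before anything else, and here is the reaction: `O=[C:7]1[CH2:3][CH:9]=[C:1]1C(F)F>>O=[C:7]=[C:1](C(F)F)[CH:9]=[CH2:3]`. As drawn, from left to right, this step is an electrocyclic ring opening of a cyclobutenone to a vinylketene. What sits on the reacting atoms? C7 carries the carbonyl oxygen, and C1 carries the difluoromethyl group, a carbon with two fluorine atoms and one hydrogen. C1 bears no hydrogen of its own. Its neighbour C9 bears one hydrogen, and C3 is a methylene carbon with two hydrogens. Now walk round the ring of the reactant with me: C7 to C3, C3 to C9, C9 to C1, and C1 back to C7. That ring holds four carbon atoms.

Where are the double bonds in the drawing? One joins C9 to C1 inside the ring, and one joins C7 to its oxygen outside it. The difluoromethyl group therefore stands on an alkene carbon that is also bonded to the carbonyl carbon.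

Which bond is lost? C7-C3 breaks, the bond between the carbonyl carbon and the methylene carbon. What happens to the other ring bonds? C7-C1 rises to a double bond. C9-C3 rises to a double bond. C1-C9 drops to a single bond. Nothing new joins two atoms that were apart in the reactant, and the bond between C3 and C9 is the one that remains as the end of the chain.

So what do you have in the product? You have an open chain. C7 now bears two double bonds, one to its oxygen and one to C1. C1 bears the difluoromethyl group and a vinyl group, and C3 is the methylene end of that vinyl group.

Counted from the reactant at its lowest located minimum; in this class one molecule passes through the saddle point; all at B3LYP-D3(BJ)/def2-SVP in the gas phase, the geometries and harmonic frequencies too. Vibrations keep half a quantum each even at absolute zero: the zero-point energy; its change on the way to the saddle point goes into the barrier. The barrier goes from 25.2 kcal/mol in electronic energy to 23.6 kcal/mol with zero-point energy: by -1.6 kcal/mol. 606 reactions of the class are counted: their median correction is -1.7 kcal/mol, and four of five run from -1.9 kcal/mol to -1.5 kcal/mol. For a further reaction of the class: its electronic barrier less 1.7 kcal/mol, margin 0.2 kcal/mol: enough in at least four of five counted reactions. 25.2 kcal/mol less 1.7 kcal/mol leaves 23.5 kcal/mol; computed: 23.6 kcal/mol; the gap, 0.1 kcal/mol, lies inside the margin.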